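A: The forecaster saw the drawn reaction, the bonds that change, the level and the medium. It saw no number of the calculation: no energy, no distance, no bond order.

B: Then put the drawing in front of me.

A: Here it is: `C[N+:4](C)([O-:6])[C:8]1(CC#N)CC[CH2:1]1>>C[N:4](C)[OH:6].N#CC[C:8]1=[CH:1]CC1`.

B: Read it for me, atom by atom.

A: The ring is a cyclobutane. Ring carbon C8 bears the cyanomethyl group and the nitrogen N4. That nitrogen has a formal plus charge, two methyl groups and the oxide oxygen O6, which has a formal minus charge. C1 is the ring neighbour of C8 and holds H1. H1-O6 forms, H1-C1 breaks and C8-N4 breaks, and C1-C8 rises to a double bond inside the ring.

A: The step drawn here, read from left to right, is a Cope elimination.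

B: What did the forecaster make of this substrate?

A: The forecaster reasoned that stretching C8-N4 would relieve the load on the quaternary carbon C8 and lower the barrier. The forecaster expected the new double bond inside the four-membered ring to cost energy, and it thought part of that cost would already be felt at the transition state. The forecaster concluded that the barrier would come from balancing these two effects.

B: And the shape of the saddle point?

A: The forecaster pictured all three bond changes in one event. It expected H1 to be in mid-transfer between C1 and O6, and it expected C8-N4 to be elongated but still unbroken. The forecaster reasoned that making and breaking would be comparably advanced, so it concluded that the transition state would be central.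

B: Now the calculation. Begin with the nitrogen.

A: The optimised structures have a C8-N4 distance of 1.55 Å at the reactant end of the path and a C8-N4 distance of 2.19 Å at the transition state. The forecast of 2.05 Å for C8-N4 proved 0.14 Å too short, which counts as a hit.

B: And the hydrogen in transit?

A: The carbon side offers an H1-C1 distance of 1.10 Å at the reactant end of the path and an H1-C1 distance of 1.31 Å at the transition state. The oxygen side offers an H1-O6 distance of 0.97 Å at the product end of the path and an H1-O6 distance of 1.28 Å at the transition state. The forecast of 1.25 Å for H1-O6 proved 0.03 Å too short, which counts as a hit.

B: Is this a true saddle, with one motion across it?

A: The structure has a single imaginary frequency of 997i cm-1, and the path runs in one stage.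

B: What moves in that mode?

A: Of the stretching of the three forming and breaking bonds in the imaginary mode, H1-O6 makes up 55%; of the stretching of the three forming and breaking bonds in the imaginary mode, H1-C1 makes up 45%; of the stretching of the three forming and breaking bonds in the imaginary mode, C8-N4 makes up 0%.

B: How far have the bonds come, then?

A: The charges are IAO charges and the bond orders are of Wiberg's kind, in the IAO basis, at B3LYP-D3(BJ)/def2-SVP. The saddle point carries H1-O6 with a bond order of 0.40 at the transition state and H1-C1 with a bond order of 0.49. Beside these stand C8-N4 with a bond order of 0.35 and C1-C8 with a bond order of 1.30.

B: Put those on a scale from one end of the path to the other.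

A: H1-O6 has covered 47% of the way to its product bond order. H1-C1 has covered 49% of the way to its product bond order. C8-N4 has covered 60% of the way to its product bond order. On average the three forming and breaking bonds stand at 52% of their change in bond order, and the calculation reports a synchronicity of 0.92 at the transition state. As for the place of the saddle point along the path, the blind forecast that the transition state would be central holds: the transition state is central.

B: Has charge moved by then?

A: The oxygen shows a charge of -0.70 e on O6 at the reactant end of the path and a charge of -0.48 e on O6 at the transition state. The nitrogen shows a charge of 0.27 e on N4 at the reactant end of the path and a charge of 0.10 e on N4 at the transition state.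

B: That leaves the energies. What is their setting?

A: The setting, unless another is named: free energy (low modes after Grimme, 1 M), ωB97M-V/def2-TZVP//B3LYP-D3(BJ)/def2-SVP, the gas phase, with a barrier measured from the minimum at the reactant end of the path.

B: How do the two ends of the path compare?

A: The calculation gives a -0.2 kcal/mol reaction energy at ωB97M-V/def2-TZVP//B3LYP-D3(BJ)/def2-SVP in the gas phase, in free energy (low modes after Grimme, 1 M), between the minima at the two ends of the path.

B: What does a continuum medium do to the climb?

A: The barrier, counted from the reactant at its lowest located minimum, rises by 1.2 kcal/mol on the way from the gas phase into the SMD (solvation model based on density) continuum model of toluene, at B3LYP-D3(BJ)/def2-SVP, in electronic energy. In the polar case, the barrier, counted from the reactant at its lowest located minimum, rises by 3.8 kcal/mol on the way from the gas phase into the SMD (solvation model based on density) continuum model of acetonitrile, at B3LYP-D3(BJ)/def2-SVP, in electronic energy.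

B: And the climb itself, in the gas phase, across the functionals?

A: On the geometries optimised at B3LYP-D3(BJ)/def2-SVP, the saddle point's and those of the minima on both sides, the barrier in free energy (low modes after Grimme, 1 M) above the minimum at the reactant end of the path in the gas phase comes to 16.3 kcal/mol at B3LYP-D3(BJ)/def2-SVP, 18.7 kcal/mol at B3LYP/6-31G(d), 26.9 kcal/mol at M06-2X/6-31G(d), 24.1 kcal/mol at ωB97X-D/6-311+G(d,p) and 26.2 kcal/mol at ωB97M-V/def2-TZVP. The blind forecast of 29.0 kcal/mol for the barrier in free energy (low modes after Grimme, 1 M) above the minimum at the reactant end of the path at ωB97M-V/def2-TZVP//B3LYP-D3(BJ)/def2-SVP in the gas phase proved 2.8 kcal/mol too high.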